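`C[Si](C)(C)/[C:2](=[C:7](\C)[N-:1][N+:4]#[C:3]C)[CH3:9]`

A trimethylsilyl group and the methyl carbon C9 sit on C2, a methyl group sits on C3, and a further methyl group sits on C7, next to N1, in the step drawn as `C[Si](C)(C)/[C:2](=[C:7](\C)[N-:1][N+:4]#[C:3]C)[CH3:9]>>C[Si](C)(C)[C:2](/[C:7](C)=[N:1]\[N:4]=[CH:3]\C)=[CH2:9]`. The step drawn here, read from left to right, is a [1,6] shift of hydrogen from a methyl group, cis to the dipole on the far carbon of the vinyl group, to the nitrile carbon of an N-vinyl nitrile imine, giving an azine. This shift is one of two rival steps of this nitrile imine, and this calculation does not show it to beat the other, ring closure to a 4H-pyrazole. The reactant is a nitrile imine: N1 carries the formal negative charge, N4 carries the formal positive charge, and N4 is triply bonded to C3. N1 is joined to C7, and C7 is doubly bonded to C2. C9 is a methyl carbon with three hydrogens, H9 among them, and C3 bears no hydrogen. Between C9 and C3 lie C2, C7, N1 and N4. The product is an azine with no formal charges on N1 or N4. One bond is new on the product side, H9-C3, and one is gone, H9-C9: H9 passes from C9 to C3. C3 now bears a hydrogen, a methyl group and a double bond to N4, as N4-C3 drops from a triple to a double bond. C9 becomes a methylene end with two hydrogens, and C9-C2 rises to a double bond. C7-N1 also rises to a double bond, and C2-C7 drops to a single bond. Reaction energies are differences between the reactant and the product, each at its lowest located minimum; the comparison is of electronic energies in the gas phase; the two levels differ in how the energy is computed, not in the structures: the geometries are those of B3LYP-D3(BJ)/def2-SVP. For this step the calculation gives a reaction energy of -23.5 kcal/mol at B3LYP-D3(BJ)/def2-SVP and of -25.3 kcal/mol at B3LYP-D3(BJ)/def2-TZVP: a shift of -1.8 kcal/mol. In this class, with 99 steps counted, the shift has its median at -1.4 kcal/mol; -1.9 kcal/mol to -0.7 kcal/mol holds eight of ten; this step is not among those counted; it lies inside that span. For a further step in this class, take 1.4 kcal/mol off its reaction energy at B3LYP-D3(BJ)/def2-SVP to estimate the one at B3LYP-D3(BJ)/def2-TZVP, give or take 0.7 kcal/mol (how far that span reaches from its median); the margin tells how well the one level can stand in for the other in this class, not how accurate either is. Applied to this step, the rule turns -23.5 kcal/mol into -24.9 kcal/mol (less 1.4 kcal/mol); at B3LYP-D3(BJ)/def2-TZVP the calculation gives -25.3 kcal/mol; the difference, 0.4 kcal/mol, is inside the margin; without the median shift the two values lie 1.8 kcal/mol apart.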